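In the reaction `CC(C)O[C@H:3]1[CH:6]=[C:9](C)[O:8]1>>CC(C)O/[CH:3]=[CH:6]/[C:9](C)=[O:8]`, an isopropoxy group sits on C3, next to the ring oxygen O8, and a methyl group sits on C9. The step drawn here, read from left to right, is a four-electron ring opening of a 2H-oxete. The reactant is a four-membered ring of three carbons and one oxygen. Its one double bond is C9-C6, and O8 bridges C9 and C3. C3 also bears a hydrogen and is a stereocentre as drawn. The product is an open-chain ketone and enol ether: C9 is the carbonyl carbon with O8 as its oxygen, and C3 and C6 carry a double bond drawn E, with the isopropoxy group and the acetyl group on opposite sides. O8-C3 breaks and the ring opens. C9-C6 drops to a single bond. C6-C3 rises to a double bond, and O8-C9 rises to a double bond. Reaction energies are differences between the reactant and the product, each at its lowest located minimum; the geometries come from B3LYP-D3(BJ)/def2-SVP and stay the same at both levels; all energies are electronic energies in the gas phase. At B3LYP-D3(BJ)/def2-SVP this step's reaction energy is -29.0 kcal/mol; at B3LYP-D3(BJ)/def2-TZVP it is -30.0 kcal/mol, a shift of -1.0 kcal/mol. Over 319 counted steps of this class, the shift has its median at -0.9 kcal/mol; -1.8 kcal/mol to -0.1 kcal/mol holds eight of ten; this step is among those counted and lies inside that span. As to a further step of the class, the reaction energy at B3LYP-D3(BJ)/def2-TZVP is estimated as the one at B3LYP-D3(BJ)/def2-SVP less 0.9 kcal/mol, allowing 0.9 kcal/mol, that span's farthest reach from its median; such a margin covers the move from one level to the other and says nothing of the error left at the second. This step by the rule: -29.0 kcal/mol less 0.9 kcal/mol comes to -29.9 kcal/mol; the calculation at B3LYP-D3(BJ)/def2-TZVP has -30.0 kcal/mol; the difference, 0.1 kcal/mol, is inside the margin.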